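The reactant `C[CH2:9][N:4](C)[NH:5][OH:8]` is a hydrazine. N4 carries a methyl group and an ethyl group, and C9 is the methylene carbon of that ethyl group. The neighbouring nitrogen N5 carries one hydrogen and the hydroxyl group, whose oxygen is O8 and whose hydrogen is H8.

What must happen can be read from the products, `C[CH3:9]` and `C/[N:4]=[NH+:5]\[O-:8]`. The bond C9-N4 breaks, O8-H8 breaks, and C9-H8 forms, so the ethyl group leaves as ethane with the hydroxyl hydrogen on it. N4-N5 rises to a double bond in the drawn product, in which N5 bears a formal positive charge and O8 a formal negative one. The reacting atoms H8, O8, N5, N4 and C9 make up a ring of five atoms at the transition state.

What would one expect from these structures alone? The forecaster reasoned that a saturated carbon should accept the hydroxyl hydrogen only once its bond to nitrogen has given way. It therefore expected C9-N4 to change before C9-H8. The forecaster pictured a single passage over one saddle, so the path would run in one stage. It expected the transition state to be central. The forecaster thought that the tight ring and the transfer of a hydrogen onto carbon would make the climb demanding, and its guessed barrier followed from that.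

Two conventions are needed for the walk along the path. For energies, unless something else is named, an energy here is an electronic energy at B3LYP-D3(BJ)/def2-SVP in the gas phase, and a barrier is counted from the minimum at the reactant end of the path. For the bonds, by bond order is meant the Wiberg bond order in the IAO basis, by charge the IAO charge.

Where do the three bonds stand on the way up? The thing to look at is the distance of H8 from C9 and from O8, beside the length of the bond from C9 to N4. 49% into the stretch of the path in which the bonds change, the electronic energy at B3LYP-D3(BJ)/def2-SVP in the gas phase stands at 52.2 kcal/mol above the minimum at the reactant end of the path; C9-H8 is 1.75 Å long (bond order 0.14), C9-N4 is 2.22 Å long (0.60), O8-H8 is 1.02 Å long (0.73).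

How high is the top of the path? The calculation gives a barrier in electronic energy above the minimum at the reactant end of the path at B3LYP-D3(BJ)/def2-SVP in the gas phase that comes to 57.4 kcal/mol. A single-point energy on the same geometries yields a barrier in electronic energy above the minimum at the reactant end of the path at ωB97M-V/def2-TZVP//B3LYP-D3(BJ)/def2-SVP in the gas phase that comes to 66.1 kcal/mol. As for the height, the blind forecast of 47.0 kcal/mol for the barrier in electronic energy above the minimum at the reactant end of the path at B3LYP-D3(BJ)/def2-SVP in the gas phase lies 10.4 kcal/mol under the calculated value.

Where on the path does this top lie? The transition state lies at 65% of the stretch of the path in which the bonds change. On its character, the blind forecast that the transition state would be central holds: judged by how far the bond changes have come, the transition state is central.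

What is the state of the bonds at that point? There, at the transition state, C9-N4 is further along than C9-H8, and O8-H8 and C9-H8 are about equally far along at the transition state.

Do the bonds change one after the other along the whole path? C9-N4 reaches half of its change at 59% of the stretch of the path in which the bonds change, and C9-H8 reaches half of its change at 69% of that stretch. Now the sequence: the blind forecast that C9-N4 would change before C9-H8 along the path has the numbers leaning in its favour: they put C9-N4 ahead, though not by enough on every measure for a firm call.

Is there any pause on the way? The forecast that the path would run in one stage holds: along the path the bonds change in one stage.

What remains is the product end, where ethane and the nitrogen fragment are to be looked at as separate pieces, with H8 at C9. 97% into the stretch of the path in which the bonds change, the electronic energy at B3LYP-D3(BJ)/def2-SVP in the gas phase stands at 22.5 kcal/mol above the minimum at the reactant end of the path; C9-H8 is 1.09 Å long (bond order 0.89), C9-N4 is 2.52 Å long (0.03), O8-H8 is 1.71 Å long (0.07).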